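`C=[CH:3][C:5](N)(N)[CH2:4][NH2:6]`

On C5 of the reactant sit two amino groups and a vinyl group, whose inner carbon is C3. The fourth neighbour of C5 is the methylene carbon C4, and C4 carries the amino nitrogen N6. The reaction as drawn is `C=[CH:3][C:5](N)(N)[CH2:4][NH2:6]>>N[C:5](N)=[CH2:4].C=[CH:3][NH2:6]`. In this step, as in every member of its class, a carbon-nitrogen bond forms, a carbon-carbon bond breaks, a carbon-nitrogen bond breaks and a carbon-carbon single bond becomes a double bond; the members are steps that start from one molecule, all from two public data sets and recomputed here. In the steps of one class the same bonds change and the same ones share an atom; the members have at most 10 non-hydrogen atoms.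

What is the starting molecule? It is one open-chain triamine, with three nitrogens, one carbon-carbon double bond and no ring.

Which bonds change? One bond forms and two break. N6-C3 forms, between the nitrogen and the inner vinyl carbon. C5-C3 breaks, which parts the vinyl group from C5. C4-N6 breaks, which parts the nitrogen from its methylene carbon. C5-C4 rises to a double bond.

How do the reacting atoms stand to one another in the course of this change? At the saddle point C3, C5, C4 and N6 form a ring of four atoms.

What comes out? Two separate molecules come out: an alkene whose C5 bears both amino groups, and vinylamine, whose C3 now bears N6.

On geometries from B3LYP-D3(BJ)/def2-SVP throughout: electronic energies in the gas phase, with barriers from the minimum at the reactant end of the path. The barrier of this step: 75.8 kcal/mol at B3LYP-D3(BJ)/def2-SVP; 82.2 kcal/mol at ωB97M-V/def2-TZVP; the move, +6.4 kcal/mol. Eight of ten of the 419 steps of its class computed alike show a move between +0.7 kcal/mol and +7.7 kcal/mol, with a median of +3.8 kcal/mol: this step lies inside that span. Here the allowance outweighs the class's median move, +3.8 kcal/mol; the barrier at ωB97M-V/def2-TZVP of a next step computed alike is estimated by its barrier at B3LYP-D3(BJ)/def2-SVP with the class's median added, give or take 3.9 kcal/mol: it held in eight of ten or more of these steps. On this step itself the barrier at B3LYP-D3(BJ)/def2-SVP lies 6.4 kcal/mol from the one at ωB97M-V/def2-TZVP; the median added brings it to 79.6 kcal/mol, 2.6 kcal/mol away: within the allowance. This step is itself among the 419 steps counted.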